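`C/[CH:2]=[CH:3]/[CH:7]=[CH:1]/Cl.N#C[C:8]#[CH:6]`

The bonds change in a ring of six atoms at the saddle point: C2, C3, C7 and C1 of the diene `C/[CH:2]=[CH:3]/[CH:7]=[CH:1]/Cl` and C8 and C6 of the alkyne `[CH:6]#[C:8]C#N`. Read from the drawn structures, two bonds form, C2-C6 and C1-C8, and they close the six-membered carbocycle of `C[C@@H:2]1[CH:3]=[CH:7][C@H:1](Cl)[C:8](C#N)=[CH:6]1`. Within the diene, C2-C3 drops to a single bond and C7-C1 drops to a single bond, while C3-C7 rises to a double bond. C6-C8, drawn triple in the alkyne, is drawn double in the product. The methyl group stands on C2, the chlorine on C1 and the cyano group on C8, so the new bond C1-C8 joins the two carbons that carry the chlorine and the cyano group, and C2-C6 joins the methyl-bearing carbon to the unsubstituted end of the alkyne.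

The saddle point and the minima on both sides were optimised at B3LYP-D3(BJ)/def2-SVP in the gas phase; every other level discussed below is a single point on those geometries. Two questions are open. How high is the barrier at each of these levels? And by how much does each differ from the value at the geometry's own level?

As a convention, energies are given in electronic energy at B3LYP-D3(BJ)/def2-SVP in the gas phase, unless something else is named, and a barrier is counted from the separated molecules. For this cycloaddition, on the geometries optimised at B3LYP-D3(BJ)/def2-SVP, the saddle point's and those of the minima on both sides, the barrier in electronic energy above the separated molecules in the gas phase comes to 13.1 kcal/mol at B3LYP-D3(BJ)/def2-SVP, 21.7 kcal/mol at B3LYP/6-31G(d), 21.8 kcal/mol at B3LYP/def2-SVP, 16.0 kcal/mol at B3LYP-D3(BJ)/def2-TZVP, 20.3 kcal/mol at ωB97M-V/def2-TZVP and 21.0 kcal/mol at ωB97X-D/def2-TZVP.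

The reaction energy deserves a paragraph of its own. The geometry's own level yields a -64.3 kcal/mol reaction energy in electronic energy between the separate, relaxed molecules of the two sides at B3LYP-D3(BJ)/def2-SVP in the gas phase. With the triple-zeta basis set the same cyclisation has a -58.1 kcal/mol reaction energy in electronic energy between the separate, relaxed molecules of the two sides at B3LYP-D3(BJ)/def2-TZVP//B3LYP-D3(BJ)/def2-SVP in the gas phase.

The shifts in the barrier remain, taken in the order of the level names. To begin, set against B3LYP-D3(BJ)/def2-SVP, B3LYP/6-31G(d)//B3LYP-D3(BJ)/def2-SVP raises the barrier, counted from the separated molecules, by 8.6 kcal/mol, both in electronic energy in the gas phase. Next, set against B3LYP-D3(BJ)/def2-SVP, B3LYP/def2-SVP//B3LYP-D3(BJ)/def2-SVP raises the barrier, counted from the separated molecules, by 8.7 kcal/mol, both in electronic energy in the gas phase. Then, set against B3LYP-D3(BJ)/def2-SVP, B3LYP-D3(BJ)/def2-TZVP//B3LYP-D3(BJ)/def2-SVP raises the barrier, counted from the separated molecules, by 2.9 kcal/mol, both in electronic energy in the gas phase. For the range-separated pair, set against B3LYP-D3(BJ)/def2-SVP, ωB97M-V/def2-TZVP//B3LYP-D3(BJ)/def2-SVP raises the barrier, counted from the separated molecules, by 7.1 kcal/mol, both in electronic energy in the gas phase. Finally, set against B3LYP-D3(BJ)/def2-SVP, ωB97X-D/def2-TZVP//B3LYP-D3(BJ)/def2-SVP raises the barrier, counted from the separated molecules, by 7.9 kcal/mol, both in electronic energy in the gas phase.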